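`C[C@@H:3](C(F)(F)F)[CH2:4][N+:2](C)(C)[O-:7]`

Start with what hangs on the reacting atoms. All four starting materials are tertiary amine oxides. N2 carries a formal positive charge, two methyl groups and the negatively charged oxygen O7, and its fourth bond goes to the methylene carbon C4. C4 is joined to C3, and C3 carries the hydrogen H3, one methyl group and the group that varies. The four are `C[C@H:3]([CH2:4][N+:2](C)(C)[O-:7])C(F)(F)F` with a trifluoromethyl group on C3, `C[C@H](C=O)C[N+](C)(C)[O-]` with a formyl group, `CC(=O)[C@@H](C)C[N+](C)(C)[O-]` with an acetyl group and `C[C@@H](C[N+](C)(C)[O-])C(=O)N(C)C` with a dimethylcarbamoyl group.

The same bonds change in every member: H3-O7 forms, H3-C3 breaks, C4-N2 breaks, and C3-C4 rises to a double bond. Written out for the trifluoromethyl member, that is `C[C@@H:3](C(F)(F)F)[CH2:4][N+:2](C)(C)[O-:7]>>C[C:3](C(F)(F)F)=[CH2:4].C[N:2](C)[OH:7]`. The products there are the alkene `[CH2:4]=[C:3](C)C(F)(F)F` and the hydroxylamine `C[N:2](C)[OH:7]`, and that hydroxylamine is common to all four reactions. The varying group sits on the carbon that gives up H3. C4, the carbon that gives up N2, is its neighbour. Three of the groups attach to C3 through a carbonyl carbon: the formyl group with a hydrogen on that carbon, the acetyl group with a methyl, and the dimethylcarbamoyl group with a nitrogen bearing two methyls. The trifluoromethyl group stands apart, attached through a carbon that holds three fluorines and has no carbonyl.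

The forecaster reasoned that anything making H3 more acidic would lower the barrier, and that anything easing the negative charge building on C3 would do the same. It thought that conjugation with the forming double bond would help further. The forecaster judged that formyl would be the strongest acceptor of the carbonyl groups, so it expected that the formyl member would have the lowest barrier. The acetyl member should behave almost the same and should sit just above it, because its methyl would donate slightly. The forecaster thought that the amide nitrogen in the dimethylcarbamoyl group would push its lone pair into the carbonyl and weaken it as an acceptor, so it expected that this member would come third. The forecaster argued that the trifluoromethyl group would withdraw only inductively and could neither delocalise the charge nor conjugate with the new double bond, so it expected that this member would have the highest barrier.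

For the energies from here on, the level is ωB97M-V/def2-TZVP//B3LYP-D3(BJ)/def2-SVP in the gas phase and the energies are given in electronic energy, unless something else is named; a barrier is counted from the reactant at its lowest located minimum. On the order of the four barriers, the blind forecast that the barriers would rise in the order the formyl member, the acetyl member, the dimethylcarbamoyl member and the trifluoromethyl member holds as far as the calculation tells them apart: in rising order of the barrier in electronic energy above the reactant at its lowest located minimum at ωB97M-V/def2-TZVP//B3LYP-D3(BJ)/def2-SVP in the gas phase: the formyl member, 12.4 kcal/mol; the acetyl member, 14.3 kcal/mol; the dimethylcarbamoyl member, 23.1 kcal/mol, and the trifluoromethyl member, 23.5 kcal/mol, about the same. Those figures cover a range of 11.1 kcal/mol between the lowest and the highest value of the barrier in electronic energy above the reactant at its lowest located minimum at ωB97M-V/def2-TZVP//B3LYP-D3(BJ)/def2-SVP in the gas phase in the series.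

A synthetic chemist also wants the energy balance of the whole reaction, and the calculation sets it out: in rising order of the reaction energy in electronic energy between the separate, relaxed molecules of the two sides at ωB97M-V/def2-TZVP//B3LYP-D3(BJ)/def2-SVP in the gas phase: the formyl member, 3.2 kcal/mol; the acetyl member, 5.1 kcal/mol; the trifluoromethyl member, 7.6 kcal/mol; the dimethylcarbamoyl member, 9.4 kcal/mol. Does the reaction energy go along with the barrier here?

Among the four members, in every pair that differs in both, the lower barrier in electronic energy above the reactant at its lowest located minimum at ωB97M-V/def2-TZVP//B3LYP-D3(BJ)/def2-SVP in the gas phase goes with the lower reaction energy between the separate, relaxed molecules of the two sides.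

Turn now to the optimised transition states and the distance C4-N2. In these structures, in rising order of the length of C4-N2 at the transition state: the formyl member, 1.64 Å, and the acetyl member, 1.66 Å, about the same; the dimethylcarbamoyl member, 1.74 Å; the trifluoromethyl member, 1.93 Å. And the C4-N2 distance, does it go along with the barrier?

Among the four members, in every pair that differs in both, the lower barrier in electronic energy above the reactant at its lowest located minimum at ωB97M-V/def2-TZVP//B3LYP-D3(BJ)/def2-SVP in the gas phase goes with the shorter C4-N2 distance at the transition state; in one further pair the barrier differs though that distance does not.

Bond orders come next. The bond orders are of Wiberg's kind, in the IAO basis, at B3LYP-D3(BJ)/def2-SVP. For the bond to nitrogen, in rising order of the share of its change in bond order that C4-N2 has made at the transition state: the formyl member, 14%, and the acetyl member, 17%, about the same; the dimethylcarbamoyl member, 27%; the trifluoromethyl member, 45%. For the carbon that gives up H3, in rising order of the share of its change in bond order that H3-C3 has made at the transition state: the formyl member, 54%, and the acetyl member, 56%, and the trifluoromethyl member, 56%, about the same; the dimethylcarbamoyl member, 62%. At the oxygen that takes it, in rising order of the share of its change in bond order that H3-O7 has made at the transition state: the formyl member, 51%, and the acetyl member, 53%, and the trifluoromethyl member, 54%, about the same; the dimethylcarbamoyl member, 60%.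

Where each transition state sits on the path is a practical thing to know: the transition state of the formyl member is early, while the transition state of the acetyl member is central. For the other two, the transition state of the dimethylcarbamoyl member is central, and the transition state of the trifluoromethyl member is central. Inside the formyl member the hydrogen and the nitrogen can be compared: at the transition state of the formyl member, H3-C3 is further along than C4-N2, and at the transition state of the formyl member, C4-N2 is less advanced than H3-O7. On the hydrogen's two bonds in the remaining group, at the transition state of the trifluoromethyl member, H3-C3 and H3-O7 are about equally far along.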